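A: Start with the drawing: `C[C:1](=O)[C@:4]1(C)[CH:5]=[CH:2][C:8](c2ccc(Cl)cc2)=[CH:3]1>>C[C:1](=O)[C@H:5]1[C:4](C)=[CH:3][C:8](c2ccc(Cl)cc2)=[CH:2]1`. On the left, C4 carries a methyl group and an acetyl group, attached through its carbonyl carbon C1. C5, its ring neighbour, carries one hydrogen, and C8 carries the chlorophenyl group.

B: Which bonds have to change?

A: C1-C5 forms and C1-C4 breaks. C5-C2 drops to a single bond, C4-C3 rises to a double bond, C8-C3 drops to a single bond and C2-C8 rises to a double bond. On the right, C5 holds the acetyl group and a hydrogen, and the methyl group stays on C4, now a ring carbon of a double bond. The step drawn here, read from left to right, is a [1,5]-sigmatropic shift of an acyl group around a cyclopentadiene ring.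

B: What would one have expected for the climb from the structures alone?

A: The forecaster reasoned that the acetyl group would migrate well. It reasoned that the empty carbonyl antibonding orbital would take up electron density from the ring, and that this would ease the climb. The chlorophenyl group on C8 should stay conjugated and should touch the barrier only mildly.

B: And the two ends of the step?

A: The forecaster reasoned that a methyl group on the ring double bond would make a more stable alkene. The product should therefore lie below the reactant.

B: So, to the calculation. How high is the saddle point?

A: The level is ωB97M-V/def2-TZVP//B3LYP-D3(BJ)/def2-SVP in the gas phase and the energies are given in electronic energy, unless something else is named; a barrier is counted from the reactant at its lowest located minimum. The calculation finds a barrier in electronic energy above the reactant at its lowest located minimum at ωB97M-V/def2-TZVP//B3LYP-D3(BJ)/def2-SVP in the gas phase that comes to 21.4 kcal/mol. The blind forecast of 23.0 kcal/mol for the barrier in electronic energy above the reactant at its lowest located minimum at ωB97M-V/def2-TZVP//B3LYP-D3(BJ)/def2-SVP in the gas phase came out 1.6 kcal/mol too high, which counts as a hit.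

B: What happens on the same structures with other methods?

A: With the saddle point and the minima on both sides kept as optimised at B3LYP-D3(BJ)/def2-SVP, the barrier in electronic energy above the reactant at its lowest located minimum in the gas phase comes to 18.8 kcal/mol at B3LYP-D3(BJ)/def2-SVP, 21.3 kcal/mol at ωB97X-D/6-311+G(d,p), 21.0 kcal/mol at ωB97X-D/def2-TZVP and 21.4 kcal/mol at ωB97M-V/def2-TZVP.

B: And the shifts themselves?

A: Set against B3LYP-D3(BJ)/def2-SVP, ωB97X-D/6-311+G(d,p)//B3LYP-D3(BJ)/def2-SVP raises the barrier, counted from the reactant at its lowest located minimum, by 2.5 kcal/mol, both in electronic energy in the gas phase. Set against B3LYP-D3(BJ)/def2-SVP, ωB97X-D/def2-TZVP//B3LYP-D3(BJ)/def2-SVP raises the barrier, counted from the reactant at its lowest located minimum, by 2.3 kcal/mol, both in electronic energy in the gas phase.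

B: Where does the step lead?

A: The path ends with a reaction energy of -2.4 kcal/mol in electronic energy between the minima at the two ends of the path at ωB97M-V/def2-TZVP//B3LYP-D3(BJ)/def2-SVP in the gas phase. The same path shows a reaction energy of -2.9 kcal/mol in electronic energy between the minima at the two ends of the path at B3LYP-D3(BJ)/def2-SVP in the gas phase. The two molecules have a reaction energy of -2.4 kcal/mol in electronic energy between the separate, relaxed molecules of the two sides at ωB97M-V/def2-TZVP//B3LYP-D3(BJ)/def2-SVP in the gas phase. The blind forecast of -3.0 kcal/mol for the reaction energy in electronic energy between the separate, relaxed molecules of the two sides at ωB97M-V/def2-TZVP//B3LYP-D3(BJ)/def2-SVP in the gas phase came out 0.6 kcal/mol too low, which counts as a hit.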